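Notes on two reactions: the fluoro member `O=[C:7]=[C:1](F)F.[CH:2]#[CH:5]>>O=[C:7]1[C:1](F)(F)[CH:5]=[CH:2]1` and the propyl member `CCC[C:1](CCC)=[C:7]=O.[CH:2]#[CH:5]>>CCC[C:1]1(CCC)[C:7](=O)[CH:2]=[CH:5]1`.

One class holds both reactions shown: taken from left to right as drawn, either one is a [2+2] cycloaddition of a ketene with an alkyne to a cyclobutenone.

The single change: the fluoro member carries two fluorine atoms on C1 where the propyl member carries two propyl groups. The left-hand side of each member holds two separate molecules. One is a ketene, with C1 double-bonded to C7 and C7 double-bonded to oxygen. The other is the alkyne, with C2 and C5 joined by a triple bond and one hydrogen on each. The right-hand side of each member is one molecule, a cyclobutenone with a four-membered ring. The same bonds change in both members. Two bonds form, C1-C5 and C7-C2, and these tie the two molecules into that ring. None of the drawn bonds breaks outright: C1-C7 drops to a single bond, and C2-C5 is a double bond on the right-hand side. The changed group stands directly on an atom whose bonds change, on both sides. On the left-hand side, C1 is the end carbon of the ketene, bonded to C7. On the right-hand side, C1 is a ring carbon bonded to C7 and C5.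

The four numbers rest on the structures optimised in the gas phase; the level B3LYP-D3(BJ)/def2-SVP and electronic energy are common to the four reaction energies; lower means more negative or less positive, and a lower member is named only where the two differ by more than 1.0 kcal/mol; one definition serves both members: right-hand side less left-hand side, taken between the separate, relaxed molecules of the two sides.

For the reaction energy in the gas phase the calculation returns -72.5 kcal/mol for the fluoro member and -44.7 kcal/mol for the propyl member: the fluoro member is lower in reaction energy by 27.8 kcal/mol.

In a conductor-like polarizable continuum model of toluene, -72.9 kcal/mol is computed as the reaction energy of the fluoro member, -44.2 kcal/mol as that of the propyl member, so that the fluoro member lies 28.7 kcal/mol lower.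

Subtracting the fluoro member's reaction energy from the propyl member's gives the energy of a formal exchange: the propyl member's reaction forwards, the fluoro member's backwards.

From the gas phase to the conductor-like model of toluene, -0.4 kcal/mol is the shift of the fluoro member's reaction energy and +0.5 kcal/mol that of the propyl member's; with its sign, the difference is +27.8 kcal/mol before and +28.7 kcal/mol after the change, 0.9 kcal/mol apart.

The count for this class covers 63 pairs built from 55 reactions: this change of medium shifts a reaction energy by 0.5 kcal/mol and the difference within a pair by 0.3 kcal/mol, median sizes; in eight pairs out of ten the difference changes by at most 0.9 kcal/mol; for the 57 pairs that can be ranked in the gas phase, the ranking in the conductor-like model of toluene is the same in 54, reversed in none and too close to call in 3; this pair was itself counted.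

If a further pair from the class is to be judged, the difference in the gas phase is kept as the estimate in the conductor-like model of toluene, with 0.9 kcal/mol either way covering eight cases out of ten; the ranking is kept in 54 of 57 ranked pairs; the 0.3 kcal/mol of a difference compares with 0.5 kcal/mol for a reaction energy on its own: larger, though not double; whether the continuum model is right in itself, these counts do not say.

Carried over unchanged, this pair's difference would be off by 0.9 kcal/mol, within the 0.9 kcal/mol allowed; the fluoro member stays the lower member, in the gas phase and in the conductor-like model of toluene.

How often such an estimate holds was counted on some computed cases of the class; for further cases it may hold less often.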